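On the left of `CO[c:2]1o[cH:3][cH:9][cH:6]1.C1CC([CH:4]=[O:1])C1>>CO[C@@:2]12O[C@@H:3]([CH:9]=[CH:6]1)[C@@H:4](C1CCC1)[O:1]2`, a methoxy group sits on C2 of the five-membered ring, next to the ring oxygen, and C3 on the other side of that oxygen carries a hydrogen. C9 and C6 complete the ring between C3 and C2. In the partner, the reacting carbon C4 carries a hydrogen and a cyclobutyl group and is double-bonded to O1.

As drawn, from left to right, this step is a hetero-Diels-Alder reaction of a diene with a heterodienophile.

As drawn, C3-C4 forms and C2-O1 forms, so two new bonds join the partners. C4-O1 drops to a single bond, C9-C6 rises to a double bond, and C3-C9 and C6-C2 each drop to a single bond. In the product C2 bears three oxygens.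

From these structures alone, the forecaster expected the strong carbon-oxygen double bond and the disruption of the ring to weigh on the barrier. The forecaster thought that the disrupted ring and the new bicyclic framework would offset part of the gain from turning two pi bonds into two sigma bonds. It expected the strong new carbon-oxygen bond to leave the step downhill.

For the numbers, the level is ωB97M-V/def2-TZVP//B3LYP-D3(BJ)/def2-SVP in the gas phase, the energies are given in electronic energy and a barrier is counted from the separated molecules, unless something else is named. The saddle point in the calculation is endo, with cyclobutyl as the reference group, and its reacting atoms form a ring of six atoms. Reaching it takes a barrier of 14.9 kcal/mol at ωB97M-V/def2-TZVP//B3LYP-D3(BJ)/def2-SVP in the gas phase, in electronic energy, above the separated molecules. The blind forecast of 27.0 kcal/mol for the barrier in electronic energy above the separated molecules at ωB97M-V/def2-TZVP//B3LYP-D3(BJ)/def2-SVP in the gas phase turned out 12.1 kcal/mol too high.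

What that figure means depends on where the count starts. The two molecules can also be taken as already lying together at the reactant end of the path. That zero gives a barrier of 19.0 kcal/mol at ωB97M-V/def2-TZVP//B3LYP-D3(BJ)/def2-SVP in the gas phase, in electronic energy, above the complex of the two partners. Counted from the complex of the two partners the barrier in electronic energy at B3LYP-D3(BJ)/def2-SVP in the gas phase is 6.7 kcal/mol higher than counted from the separated molecules. One caution: in a basis of this size each partner borrows the other's basis functions once the two are close, which lowers the complex and the transition state by a few kcal/mol against the separated molecules (basis-set superposition).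

The second thing varied here is the method applied to fixed structures. Side by side, on the geometries optimised at B3LYP-D3(BJ)/def2-SVP, the saddle point's and those of the minima on both sides, the barrier in electronic energy above the separated molecules in the gas phase comes to 12.9 kcal/mol at B3LYP-D3(BJ)/def2-SVP, 12.9 kcal/mol at M06-2X/6-31G(d), 9.3 kcal/mol at PBE0-D3(BJ)/def2-SVP, 16.0 kcal/mol at ωB97X-D/6-311+G(d,p) and 14.9 kcal/mol at ωB97M-V/def2-TZVP. Taken one at a time, going from B3LYP-D3(BJ)/def2-SVP to M06-2X/6-31G(d)//B3LYP-D3(BJ)/def2-SVP, in electronic energy in the gas phase, moves the barrier, counted from the separated molecules, by 0.0 kcal/mol: the two values count as about the same. In a second comparison, going from B3LYP-D3(BJ)/def2-SVP to PBE0-D3(BJ)/def2-SVP//B3LYP-D3(BJ)/def2-SVP, in electronic energy in the gas phase, lowers the barrier, counted from the separated molecules, by 3.6 kcal/mol. In a third, going from B3LYP-D3(BJ)/def2-SVP to ωB97X-D/6-311+G(d,p)//B3LYP-D3(BJ)/def2-SVP, in electronic energy in the gas phase, raises the barrier, counted from the separated molecules, by 3.1 kcal/mol.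

The step leads to a reaction energy of -2.1 kcal/mol at ωB97M-V/def2-TZVP//B3LYP-D3(BJ)/def2-SVP in the gas phase, in electronic energy, between the minima at the two ends of the path. The same path carries a reaction energy of 5.2 kcal/mol at B3LYP-D3(BJ)/def2-SVP in the gas phase, in electronic energy, between the minima at the two ends of the path. The calculation also has a reaction energy of -6.1 kcal/mol at ωB97M-V/def2-TZVP//B3LYP-D3(BJ)/def2-SVP in the gas phase, in electronic energy, between the separate, relaxed molecules of the two sides. The blind forecast of -6.0 kcal/mol for the reaction energy in electronic energy between the separate, relaxed molecules of the two sides at ωB97M-V/def2-TZVP//B3LYP-D3(BJ)/def2-SVP in the gas phase turned out 0.1 kcal/mol too high, which counts as a hit.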